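I start with the drawing: `Br[C:6]#[N+:7][O-:2].N#CC/[N:1]=[CH:9]/c1ccccc1>>N#CC[N:1]1[C:6](Br)=[N:7][O:2][C@H:9]1c1ccccc1`. Bromine stands on C6, and C6 is triple-bonded to N7, which carries O2. On the other molecule, a phenyl group and a hydrogen stand on C9, and N1 carries a methylene group that bears a cyano group. Partner A is `[O-:2][N+:7]#[C:6]Br`, which bears O2, C6 and N7, and partner B is `N#CC/[N:1]=[CH:9]/c1ccccc1`, which bears N1 and C9. The step drawn here, read from left to right, is a 1,3-dipolar cycloaddition of a nitrile oxide to an imine.

I list the changes. Two bonds form: C6-N1 and O2-C9. N1-C9 drops to a single bond. C6-N7 is drawn triple in partner A and double in the product. The new ring holds five atoms: N1, C6, N7, O2 and C9.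

What does the saddle point look like? The optimised structure has lengths of 2.03 Å for C6-N1 and 2.46 Å for O2-C9 at the transition state, with a single imaginary frequency of 372i cm-1. Which new bond carries the motion across the saddle point? In the imaginary mode, C6-N1 makes up 82% of the stretching of the two forming bonds in the imaginary mode, and O2-C9 makes up 18% of the stretching of the two forming bonds in the imaginary mode.

Bond orders are Wiberg bond orders in the IAO basis and charges are IAO charges, at B3LYP-D3(BJ)/def2-SVP. How far has each new bond come? C6-N1 stands at 29% of its change in bond order at the transition state, and O2-C9 stands at 16% of its change in bond order. The two forming bonds have made 23% of their change in bond order on average, and the saddle point is early. What of the bonds already drawn? Here I read C6-N7 with a bond order of 2.04 at the transition state, N1-C9 with a bond order of 1.63 and O2-N7 with a bond order of 1.39.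

Which partner gives electrons? Partner B has given up 0.08 e of charge at the transition state, and partner A has taken up 0.08 e of charge at the transition state.

Now I turn to energies. Barriers are counted from the separated molecules; unless something else is named they are given in electronic energy, in the gas phase, at ωB97M-V/def2-TZVP//B3LYP-D3(BJ)/def2-SVP. What does it cost to bend each partner into shape? The electronic distortion energy of partner B at B3LYP-D3(BJ)/def2-SVP in the gas phase, 2.4 kcal/mol, is smaller than that of partner A, 16.6 kcal/mol. Next comes an electronic interaction energy of -13.6 kcal/mol between the two distorted partners at the transition state at B3LYP-D3(BJ)/def2-SVP in the gas phase.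

How high is the barrier? The calculation gives a barrier in electronic energy above the separated molecules at ωB97M-V/def2-TZVP//B3LYP-D3(BJ)/def2-SVP in the gas phase that comes to 10.7 kcal/mol. Where does the step end? It ends at a reaction energy in electronic energy between the separate, relaxed molecules of the two sides at ωB97M-V/def2-TZVP//B3LYP-D3(BJ)/def2-SVP in the gas phase that comes to -47.7 kcal/mol.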